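`O=[C:9]1[CH2:3][C:2](F)=[CH:6][C@@H:5](c2ccccc2)[O:1]1`

Fluorine sits on C2 and a phenyl group sits on C5 in the ring we have drawn here: `O=[C:9]1[CH2:3][C:2](F)=[CH:6][C@@H:5](c2ccccc2)[O:1]1>>O=[C:9]=[O:1].F[C:2](=[CH2:3])/[CH:6]=[CH:5]/c1ccccc1`. The reactant ring has six atoms. C2 and C6 share the ring double bond, and the methylene C3 stands between C2 and the carbonyl carbon C9. O1 links C9 to C5, the carbon that bears the phenyl group. Now we follow the bonds from left to right. C3-C9 breaks, and C5-O1 breaks as well. C3-C2 rises to a double bond, C6-C5 rises to a double bond, and O1-C9 rises to a double bond, while C2-C6 drops to a single bond.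

The step drawn here, read from left to right, is a retro-hetero-Diels-Alder loss of carbon dioxide from a 3,6-dihydro-2-pyranone to a diene.

From the structures one would expect the phenyl group on C5 to lower both the transition state and the products. The forecaster thought the fluorine on C2 should not help much. The forecaster reasoned that losing carbon dioxide and building a conjugated diene should make the step downhill in electronic energy.

Now we need a number for the climb. Barriers are counted from the reactant at its lowest located minimum; unless something else is named they are given in electronic energy, in the gas phase, at ωB97M-V/def2-TZVP//B3LYP-D3(BJ)/def2-SVP. The calculation gives a barrier of 34.4 kcal/mol in electronic energy above the reactant at its lowest located minimum at ωB97M-V/def2-TZVP//B3LYP-D3(BJ)/def2-SVP in the gas phase. The blind forecast of 40.0 kcal/mol for the barrier in electronic energy above the reactant at its lowest located minimum at ωB97M-V/def2-TZVP//B3LYP-D3(BJ)/def2-SVP in the gas phase was 5.6 kcal/mol too high.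

That is the bare electronic figure, and we can work outward from it. Zero-point energy is the vibrational energy that a molecule retains even in its lowest vibrational state. With that term included, we write a barrier of 32.4 kcal/mol in electronic energy with zero-point energy above the reactant at its lowest located minimum at ωB97M-V/def2-TZVP//B3LYP-D3(BJ)/def2-SVP in the gas phase. For the enthalpy we have a barrier of 32.5 kcal/mol in enthalpy above the reactant at its lowest located minimum at ωB97M-V/def2-TZVP//B3LYP-D3(BJ)/def2-SVP in the gas phase. Next on the board goes a barrier of 32.9 kcal/mol in free energy (harmonic, 1 atm) above the reactant at its lowest located minimum at ωB97M-V/def2-TZVP//B3LYP-D3(BJ)/def2-SVP in the gas phase. Treating the low modes separately, we arrive at a barrier of 32.4 kcal/mol in free energy (low modes after Grimme, 1 atm) above the reactant at its lowest located minimum at ωB97M-V/def2-TZVP//B3LYP-D3(BJ)/def2-SVP in the gas phase. A change of standard state gives a barrier of 32.9 kcal/mol in free energy (harmonic, 1 M) above the reactant at its lowest located minimum at ωB97M-V/def2-TZVP//B3LYP-D3(BJ)/def2-SVP in the gas phase. With both changes, we have a barrier of 32.4 kcal/mol in free energy (low modes after Grimme, 1 M) above the reactant at its lowest located minimum at ωB97M-V/def2-TZVP//B3LYP-D3(BJ)/def2-SVP in the gas phase.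

We can also ask where the count begins. For a count taken from the path itself, we find a barrier of 34.4 kcal/mol in electronic energy above the minimum at the reactant end of the path at ωB97M-V/def2-TZVP//B3LYP-D3(BJ)/def2-SVP in the gas phase.

Where does the step lead? The path shows a reaction energy of -4.1 kcal/mol in electronic energy between the minima at the two ends of the path at ωB97M-V/def2-TZVP//B3LYP-D3(BJ)/def2-SVP in the gas phase. We also have a reaction energy of -6.6 kcal/mol in electronic energy between the minima at the two ends of the path at B3LYP-D3(BJ)/def2-SVP in the gas phase. The separate molecules show a reaction energy of -2.7 kcal/mol in electronic energy between the separate, relaxed molecules of the two sides at ωB97M-V/def2-TZVP//B3LYP-D3(BJ)/def2-SVP in the gas phase. For the balance of the whole step, the blind forecast of -12.0 kcal/mol for the reaction energy in electronic energy between the separate, relaxed molecules of the two sides at ωB97M-V/def2-TZVP//B3LYP-D3(BJ)/def2-SVP in the gas phase was 9.3 kcal/mol too low.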